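What can be read off the drawing before any number is asked for? The reactant `C=[C:7]([O:4][C:2](=C)C)[O:3]C` has two oxygens on C7: O3, which bears a methyl group, and O4, which bridges to C2. C7 also carries a terminal methylene group by a double bond. C2 carries a methyl group and a methylene group of its own. The products are `C=[C:2](C)[O:3]C` and `C=[C:7]=[O:4]`. Setting the two sides next to each other, C2-O3 forms, C2-O4 breaks and C7-O3 breaks. The reacting atoms C2, O4, C7 and O3 form a ring of four atoms at the transition state.

What would one expect from this alone? The forecaster reasoned that a four-membered exchange releasing the cumulated product should be very demanding. It reasoned that a whole methoxy group has to shift and that C2 would be a poor acceptor for an oxygen lone pair. The forecaster thought the product side would lie above the reactant, and it expected a tall barrier on these grounds. The forecaster argued that C2-O4 would have to stretch a good deal, whereas the attack of O3 on C2 should stay distant. It expected the breaking of C2-O4 to be somewhat further along than the making of C2-O3 at the saddle point, since it thought dissociative character would prevail.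

The energies are electronic energies at B3LYP-D3/TZVP in the gas phase, each side as the set optimised it, each molecule on its own: the energies and the saddle point come from the RGD1 data set, which assigned the saddle point to this reaction with a trained classifier and reports no path followed from it at a DFT level. Ours are the bond orders (Wiberg, IAO basis) and the IAO charges, at B3LYP-D3(BJ)/def2-SVP on the set's geometries.

How long are the three bonds in the ring? The optimised saddle point has C2-O3 at 1.80 Å and C2-O4 at 1.98 Å and C7-O3 at 1.47 Å at the transition state. For the new bond, the forecast of 2.05 Å for C2-O3 came out 0.25 Å too long. On the bond from C2 to the bridging oxygen: the forecast of 1.95 Å for C2-O4 came out 0.03 Å too short, which counts as a hit.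

Lengths alone do not say how far a bond has changed, and the bond orders have to be asked. The forecast that C2-O4 would be further along than C2-O3 at the transition state holds: at the transition state, C2-O4 is further along than C2-O3; by the shares of their change, 65% for C2-O4 and 46% for C2-O3. What of the third bond? Here C7-O3 stands at 21% of its change in bond order, and at the transition state, C7-O3 is less advanced than C2-O4. Does C7-O4 show anything of the product's carbonyl group? The analysis finds a C7-O4 bond order of 1.33 at the transition state. Where does the whole picture stand between the two sides? On average the three forming and breaking bonds stand at 44% of their change in bond order, and the saddle point is central.

How high is the climb? The calculation gives a 58.7 kcal/mol barrier above the reactant. As to its height, the blind forecast of 75.0 kcal/mol for the barrier came out 16.3 kcal/mol too high. How do the two sides compare? The answer is a reaction energy that comes to 8.8 kcal/mol. For the way back there remains a reverse barrier of 49.9 kcal/mol above the separate products.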